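Before any number, what do the drawn structures say? The reactant `ON1C[CH:7]=[N:1][N:4]=[CH:3]1` is a six-membered ring. Its hydroxyl-bearing nitrogen is bonded directly to C3 and, through a methylene group, to C7. C3 and C7 are each doubly bonded to a nitrogen, C3 to N4 and C7 to N1, and N4 and N1 are joined by a single bond. C3 and C7 each carry one hydrogen.

What has to change to reach `ON1C[CH:7]2[N:1]=[N:4][CH:3]12`? C3-C7 forms, a new bond across the ring. C3-N4 drops to a single bond, and C7-N1 drops to a single bond as well. N4-N1 rises to a double bond. The product as drawn has two fused rings, each of four atoms, sharing the new carbon-carbon bond. At the saddle point the reacting atoms C3, N4, N1 and C7 form a ring of four atoms.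

How high is the climb to that saddle point, and how much does the answer depend on the level that is asked? A convention has to be fixed ahead of any energy: unless something else is named, an energy here is an electronic energy at B3LYP-D3(BJ)/def2-SVP in the gas phase, and a barrier is counted from the minimum at the reactant end of the path. The saddle point and the minima on both sides were optimised at that level, and every other level is a single point on those structures.

What does the geometry's own level find for the step? The search yields an 81.8 kcal/mol barrier in electronic energy above the minimum at the reactant end of the path at B3LYP-D3(BJ)/def2-SVP in the gas phase. Where does the path end? The product minimum corresponds to a reaction energy of 43.7 kcal/mol in electronic energy between the minima at the two ends of the path at B3LYP-D3(BJ)/def2-SVP in the gas phase.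

What remains when the level changes while the structures are kept? Across the four levels, keeping the structures of the saddle point and of the minima on both sides as B3LYP-D3(BJ)/def2-SVP gave them, the barrier in electronic energy above the minimum at the reactant end of the path in the gas phase is 81.8 kcal/mol at B3LYP-D3(BJ)/def2-SVP, 81.8 kcal/mol at B3LYP/def2-SVP, 77.7 kcal/mol at M06-2X/def2-TZVP and 75.4 kcal/mol at ωB97M-V/def2-TZVP. How does each change compare with the starting value? Taking the levels in turn, in electronic energy in the gas phase, the change from B3LYP-D3(BJ)/def2-SVP to B3LYP/def2-SVP//B3LYP-D3(BJ)/def2-SVP moves the barrier, counted from the minimum at the reactant end of the path, by 0.1 kcal/mol, which counts as about the same. Next, in electronic energy in the gas phase, the change from B3LYP-D3(BJ)/def2-SVP to M06-2X/def2-TZVP//B3LYP-D3(BJ)/def2-SVP lowers the barrier, counted from the minimum at the reactant end of the path, by 4.0 kcal/mol. Then, in electronic energy in the gas phase, the change from B3LYP-D3(BJ)/def2-SVP to ωB97M-V/def2-TZVP//B3LYP-D3(BJ)/def2-SVP lowers the barrier, counted from the minimum at the reactant end of the path, by 6.3 kcal/mol.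

Does the end of the path move too? Going through the levels in that order again, the calculation has a reaction energy of 43.6 kcal/mol in electronic energy between the minima at the two ends of the path at B3LYP/def2-SVP//B3LYP-D3(BJ)/def2-SVP in the gas phase. The next level returns a reaction energy of 38.9 kcal/mol in electronic energy between the minima at the two ends of the path at M06-2X/def2-TZVP//B3LYP-D3(BJ)/def2-SVP in the gas phase. The remaining one comes to a reaction energy of 35.9 kcal/mol in electronic energy between the minima at the two ends of the path at ωB97M-V/def2-TZVP//B3LYP-D3(BJ)/def2-SVP in the gas phase.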